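`COC(=O)C[N:7]=[N+:2]=[N-:4].C1COC([C:9]#[CH:8])O1`

Note to self: groups before numbers. The azide end N7 carries a methylene carbon, and that methylene is bonded to the carbonyl carbon of a methyl ester. N2 is the middle nitrogen of the azide, with a formal positive charge as drawn, and N4 is the terminal nitrogen, with a formal negative charge. On the alkyne, C8 is the end that bears a hydrogen. C9 is the inner alkyne carbon, and it is bonded to a ring carbon that stands between two oxygen atoms. That ring has five atoms, and it appears unchanged in the product as drawn.

The step as drawn: `COC(=O)C[N:7]=[N+:2]=[N-:4].C1COC([C:9]#[CH:8])O1>>COC(=O)C[n:7]1[n:2][n:4][cH:8][c:9]1C1OCCO1`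

The step drawn here, read from left to right, is a 1,3-dipolar cycloaddition of an azide to an alkyne.

Reading the product against the reactants, two bonds form: N7-C9 and N4-C8. N7, N2, N4, C8 and C9 end up joined in one ring. The ester-bearing methylene stands on N7, the oxygen-flanked ring carbon stands on C9, and C8 keeps its hydrogen.

The saddle point and the minima on both sides were optimised at B3LYP-D3(BJ)/def2-SVP, in the gas phase. Every other level here is a single point on those structures. How high is the barrier on this saddle point? How far does that number differ from one level to the next? And what reaction energy does each level give between the two ends of the path?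

One convention for these notes: unless something else is named, barriers are counted from the complex of the two partners and given in electronic energy, in the gas phase, at B3LYP-D3(BJ)/def2-SVP.

Shifts come before the barriers themselves. Start with the level that keeps the functional of the optimisation and changes the basis set. Set against B3LYP-D3(BJ)/def2-SVP, B3LYP-D3(BJ)/6-31G(d)//B3LYP-D3(BJ)/def2-SVP lowers the barrier, counted from the complex of the two partners, by 1.2 kcal/mol; both barriers are in electronic energy in the gas phase.

Next comes the level that keeps the basis set and changes the functional. Set against B3LYP-D3(BJ)/def2-SVP, ωB97X-D/def2-SVP//B3LYP-D3(BJ)/def2-SVP raises the barrier, counted from the complex of the two partners, by 3.1 kcal/mol; both barriers are in electronic energy in the gas phase.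

The remaining two levels share one basis set, each with a functional of its own. Set against B3LYP-D3(BJ)/def2-SVP, PBE0-D3(BJ)/def2-TZVP//B3LYP-D3(BJ)/def2-SVP moves the barrier, counted from the complex of the two partners, by 0.9 kcal/mol: the two values count as about the same; both barriers are in electronic energy in the gas phase. Set against B3LYP-D3(BJ)/def2-SVP, ωB97M-V/def2-TZVP//B3LYP-D3(BJ)/def2-SVP raises the barrier, counted from the complex of the two partners, by 3.9 kcal/mol; both barriers are in electronic energy in the gas phase.

Now the barriers, levels in the same sequence. The reference for all of the above is a 16.6 kcal/mol barrier at B3LYP-D3(BJ)/def2-SVP in the gas phase, in electronic energy, above the complex of the two partners. The changed basis set comes to a 15.4 kcal/mol barrier at B3LYP-D3(BJ)/6-31G(d)//B3LYP-D3(BJ)/def2-SVP in the gas phase, in electronic energy, above the complex of the two partners. The changed functional comes to a 19.7 kcal/mol barrier at ωB97X-D/def2-SVP//B3LYP-D3(BJ)/def2-SVP in the gas phase, in electronic energy, above the complex of the two partners. The third entry is a 17.5 kcal/mol barrier at PBE0-D3(BJ)/def2-TZVP//B3LYP-D3(BJ)/def2-SVP in the gas phase, in electronic energy, above the complex of the two partners. The fourth entry is a 20.5 kcal/mol barrier at ωB97M-V/def2-TZVP//B3LYP-D3(BJ)/def2-SVP in the gas phase, in electronic energy, above the complex of the two partners.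

Now the two ends of the path, with the same five levels in the same sequence. The reference entry is a -71.8 kcal/mol reaction energy at B3LYP-D3(BJ)/def2-SVP in the gas phase, in electronic energy, between the minima at the two ends of the path. The changed basis set comes to a -72.9 kcal/mol reaction energy at B3LYP-D3(BJ)/6-31G(d)//B3LYP-D3(BJ)/def2-SVP in the gas phase, in electronic energy, between the minima at the two ends of the path. The changed functional comes to a -79.4 kcal/mol reaction energy at ωB97X-D/def2-SVP//B3LYP-D3(BJ)/def2-SVP in the gas phase, in electronic energy, between the minima at the two ends of the path. The third entry is a -76.7 kcal/mol reaction energy at PBE0-D3(BJ)/def2-TZVP//B3LYP-D3(BJ)/def2-SVP in the gas phase, in electronic energy, between the minima at the two ends of the path. The fourth entry is a -72.9 kcal/mol reaction energy at ωB97M-V/def2-TZVP//B3LYP-D3(BJ)/def2-SVP in the gas phase, in electronic energy, between the minima at the two ends of the path.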